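Step to keep on file: `C[C:8](C)=[N:9]/[C:4](O)=[CH:3]\C>>C[C:8]1(C)[N:9]=[C:4](O)[C@@H:3]1C`. The steps of one class all share one pattern of changing bonds between the same elements; in this step a carbon-carbon bond forms, a carbon-nitrogen single bond becomes a double bond, a carbon-carbon double bond becomes a single bond and a carbon-nitrogen double bond becomes a single bond; the members are steps that start from one molecule, taken from a public data set and computed anew. For the class it counts which bonds change and which of them share an atom, nothing else in the molecule; no member has more than 10 non-hydrogen atoms.

C8 carries two methyl groups and is double-bonded to N9. N9 is singly bonded to C4, which carries a hydroxyl group and is double-bonded to C3. C3 carries one methyl group and one hydrogen, and as drawn that methyl stands on the same side of the C4-C3 double bond as N9, across from the hydroxyl group. The reactant is one open chain, and the four reacting atoms lie in a row along it: C8, N9, C4, C3. Its two double bonds are joined through the C4-N9 single bond.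

The two ends of that row meet, and C8-C3 forms. C4-C3 drops to a single bond, C4-N9 rises to a double bond, and C8-N9 drops to a single bond. At the saddle point the reacting atoms form a ring of four atoms. The product has a new ring of four members, one nitrogen and three carbons. C8 now bears its two methyl groups, N9 and C3. C3 is a new stereocentre, drawn with one configuration, and bears a methyl group, a hydrogen, C4 and C8.

Electronic energies in the gas phase, barriers from the minimum at the reactant end of the path; both levels on geometries from B3LYP-D3(BJ)/def2-SVP. 40.5 kcal/mol at B3LYP-D3(BJ)/def2-SVP, 40.9 kcal/mol at ωB97M-V/def2-TZVP: this step's barrier moves by +0.4 kcal/mol between the two. Over 289 steps of the class, computed alike, that change has a median of -0.8 kcal/mol; its middle eight tenths run from -3.4 kcal/mol to +0.7 kcal/mol: this step lies inside that span. A median move of -0.8 kcal/mol is less than the scatter around it: the allowance counts for more than the median; take the barrier at B3LYP-D3(BJ)/def2-SVP of a next step computed alike and add the median of its class; the barrier at ωB97M-V/def2-TZVP should lie within 2.6 kcal/mol of that: it held in eight of ten or more of these steps. If nothing is added, this step's barrier at B3LYP-D3(BJ)/def2-SVP is 0.4 kcal/mol off the one at ωB97M-V/def2-TZVP; adding the median gives 39.7 kcal/mol and leaves 1.2 kcal/mol: within the allowance; here the barrier at B3LYP-D3(BJ)/def2-SVP taken as it is lies nearer than the sum. The 289 steps counted include this step.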